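What can be read off the drawn structures, before any number? Both reactants, `COC[n:9]1[n:3][n:8][c:5](C(F)(F)F)[n:4]1` and `N#Cc1cccc(-[n:9]2[n:3][n:8][c:5](C(F)(F)F)[n:4]2)c1`, are five-membered rings of four nitrogens and one carbon. C5 carries a trifluoromethyl group in both. N9 carries the group that varies: methoxymethyl in one member, 3-cyanophenyl in the other. The C5-N8 and N9-N3 bonds break, N3 and N8 leave as dinitrogen, and N9, N4 and C5 remain as an open chain with a formal negative charge on N9 and a formal positive charge on N4. The varied group stands directly on a reacting atom, at one end of a breaking bond.

What might that one change do? The forecaster reasoned that an aryl ring would conjugate with the lone pair on N9 as the ring opens. It expected the negative charge developing there to spread into the benzene ring. It thought the cyano group would make that ring a better acceptor for the charge. The forecaster judged that the methoxymethyl group would accept the charge only weakly. The forecaster expected the 3-cyanophenyl member to have the lower barrier. The forecaster reasoned that the loss of dinitrogen and the carbon bearing the trifluoromethyl group would dominate the energetics in both members, and it guessed a size for the gap on those grounds.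

How high are the barriers? Energies are given in electronic energy at ωB97M-V/def2-TZVP//B3LYP-D3(BJ)/def2-SVP in the gas phase, unless something else is named, and a barrier is counted from the minimum at the reactant end of the path. The blind forecast that the 3-cyanophenyl member would have the lower barrier holds: the barrier in electronic energy above the minimum at the reactant end of the path at ωB97M-V/def2-TZVP//B3LYP-D3(BJ)/def2-SVP in the gas phase for the methoxymethyl member, 50.9 kcal/mol, is higher than that for the 3-cyanophenyl member, 47.0 kcal/mol. As for the size of the gap, the blind forecast of 3.0 kcal/mol for the gap by which the 3-cyanophenyl member would lie below the other, both barriers taken in electronic energy above the minimum at the reactant end of the path at ωB97M-V/def2-TZVP//B3LYP-D3(BJ)/def2-SVP in the gas phase, came out 0.9 kcal/mol too small, which counts as a hit. From one member to the other, the barrier in electronic energy above the minimum at the reactant end of the path at ωB97M-V/def2-TZVP//B3LYP-D3(BJ)/def2-SVP in the gas phase of the 3-cyanophenyl member lies 3.9 kcal/mol below that of the methoxymethyl member.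

What has to be known next is how the two transition states are built. The varied group stands on N9, and the bond to ask about is N9-N3. In the optimised structures, N9-N3 at the transition state of the 3-cyanophenyl member, 2.34 Å, is longer than that bond at the transition state of the methoxymethyl member, 2.23 Å. What of the other breaking bond, C5-N8? The two saddle points carry a C5-N8 distance of 1.80 Å at the transition state of the methoxymethyl member and a C5-N8 distance of 1.77 Å at the transition state of the 3-cyanophenyl member.

Lengths alone leave a question open: how far has each bond come, and how evenly do the two change? By bond order is meant the Wiberg bond order in the IAO basis, at B3LYP-D3(BJ)/def2-SVP. The two members are about the same in the mean share of their change in bond order that the two breaking bonds have made and the synchronicity, all at the transition state. Along the path, the transition state is late in both members.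

Where does each path end? In the calculation, the reaction energy in electronic energy between the minima at the two ends of the path at ωB97M-V/def2-TZVP//B3LYP-D3(BJ)/def2-SVP in the gas phase for the methoxymethyl member, 23.6 kcal/mol, is higher than that for the 3-cyanophenyl member, 20.5 kcal/mol.

Does the barrier go along with the N9-N3 distance at the transition state? In this pair the lower barrier in electronic energy above the minimum at the reactant end of the path at ωB97M-V/def2-TZVP//B3LYP-D3(BJ)/def2-SVP in the gas phase goes with the longer N9-N3 distance at the transition state.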